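`C[N+:3](C)([O-:2])[CH2:9]/[CH:4]=[CH:8]/c1ccc(C#N)cc1>>C[N:3](C)[O:2][C@@H:8](c1ccc(C#N)cc1)[CH:4]=[CH2:9]`

`CC(C)(C)/[CH:8]=[CH:4]/[CH2:9][N+:3](C)(C)[O-:2]>>CC(C)(C)[C@H:8]([CH:4]=[CH2:9])[O:2][N:3](C)C`

The pair shown is made of two reactions of a single class: from left to right as drawn, a [2,3]-Meisenheimer rearrangement of an allylic amine oxide each time.

One group separates the two reactions: the 4-cyanophenyl member has a 4-cyanophenyl ring on C8 where the tert-butyl member has a tert-butyl group. On the left-hand side of each stands an amine oxide. Its nitrogen, N3, carries a formal plus charge, two methyl groups, the oxygen O2 with a formal minus charge, and the methylene carbon C9; C9 is joined to C4, and C4 is double-bonded to C8. On the right-hand side stands an uncharged molecule in which O2 links N3 to C8, and C8 carries a vinyl group made of C4 and C9. The right-hand side has the new bond C8-O2, and the C9-N3 bond is lost. C4-C9 rises to a double bond, and C8-C4 drops to a single bond. C8 becomes a stereocentre, drawn with one configuration in each product. The changed group sits directly on C8 on both sides, and so on an atom whose bonds change: on the left, C4 and C9 lie between it and N3; on the right, it shares C8 with O2. In the 4-cyanophenyl member a ring carbon is the point of attachment to C8, and the cyano group stands further off, at the ring position opposite that carbon. In the tert-butyl member the attached carbon bears three methyl groups.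

For both members the reaction energy is taken between the reactant and the product, each at its lowest located minimum, right-hand side less left-hand side; structures are not part of the comparison: reactants and products are the gas-phase ones in both media; a difference of 1.0 kcal/mol or less is too close to call; above that, the lower reaction energy is the more negative or less positive one; what is compared throughout is the electronic reaction energy at B3LYP-D3(BJ)/def2-SVP.

The 4-cyanophenyl member's reaction energy in the gas phase amounts to -11.5 kcal/mol, the tert-butyl member's to -16.0 kcal/mol; the tert-butyl member's reaction energy is the lower of the two, by 4.5 kcal/mol.

For the reaction energy in a conductor-like polarizable continuum model of acetonitrile the calculation returns -2.9 kcal/mol for the 4-cyanophenyl member and -7.9 kcal/mol for the tert-butyl member; the difference comes to 5.0 kcal/mol, and the lower value belongs to the tert-butyl member.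

The difference, the tert-butyl member's reaction energy less the 4-cyanophenyl member's, is itself a reaction energy: that of a formal exchange, the tert-butyl member's reaction run forwards and the 4-cyanophenyl member's run backwards.

The 4-cyanophenyl member's reaction energy shifts by +8.6 kcal/mol between the gas phase and the conductor-like model of acetonitrile; the tert-butyl member's shifts by +8.1 kcal/mol; the difference reads -4.5 kcal/mol in the gas phase and -5.0 kcal/mol in the conductor-like model of acetonitrile and so changes by 0.5 kcal/mol.

In this class, where 40 pairs of 31 reactions are counted, a reaction energy shifts by 7.6 kcal/mol in the median, a difference by 0.7 kcal/mol (sizes only); eight in ten differences change by 1.0 kcal/mol at most; ranking is possible in the gas phase for 22 pairs: in the conductor-like model of acetonitrile the ranking comes out the same in 20, opposite in none, too close to call in 2; this pair was itself counted.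

Looking ahead to the next pair of this class, no correction is applied: the difference in the gas phase is taken over in the conductor-like model of acetonitrile, and eight times out of ten that misses by 1.0 kcal/mol or less; in 20 of the 22 ranked pairs the lower member stays the same; one reaction energy alone shifts by 7.6 kcal/mol in the median, at least double the 0.7 kcal/mol of a difference; the 1.0 kcal/mol reflects how the differences scatter, not how accurate the continuum model is.

In this pair the difference changes by 0.5 kcal/mol, within the rule's 1.0 kcal/mol; the tert-butyl member stays the lower member, in the gas phase and in the conductor-like model of acetonitrile.

How often such an estimate holds was counted on some computed cases of the class; for further cases it may hold less often.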